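What happens to the atoms in this step, and what can I carry over to a further step of its class?

Start with the groups around the reacting atoms in the step as drawn: `[cH:9]1[cH:10][n:1][n:5][cH:6][n:2]1.O=[N+]([O-])[CH:3]=[CH2:4]>>O=[N+]([O-])[C@@H:3]1[C@@H:10]2[CH:9]=[N:2][C@@H:6]([N:5]=[N:1]2)[CH2:4]1`. The step drawn here, read from left to right, is a Diels-Alder reaction of an azine with an alkene.

The azine is a ring of six atoms, three carbons and three nitrogens, running C9, C10, N1, N5, C6, N2. C6 bears one hydrogen and stands between two nitrogens, N5 and N2. C10 also bears one hydrogen, and its ring neighbours are N1 and C9. The alkene is nitroethene: C3 carries the nitro group and one hydrogen, and C4 is a methylene end.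

The right side holds one bicyclic molecule. C10 and C6 are its bridgeheads, and three bridges of two atoms each join them: C9 and N2, N1 and N5, C3 and C4. Two bonds form, C10-C3 and C6-C4. N1-N5 and C9-N2 each rise to a double bond. C10-N1, N5-C6, C9-C10 and C6-N2 each drop to a single bond, and so does C3-C4.

All energies are electronic energies in the gas phase; a reaction energy is the difference between the separate, relaxed molecules of the two sides; the geometries come from B3LYP-D3(BJ)/def2-SVP and stay the same at both levels. This step's reaction energy is -17.3 kcal/mol at M06-2X/def2-TZVP and -19.9 kcal/mol at ωB97M-V/def2-TZVP; the shift is -2.6 kcal/mol. Within the class, over 586 counted steps, shifts run from -3.7 kcal/mol to -2.6 kcal/mol in eight cases of ten, with a median of -3.1 kcal/mol; this step, one of those counted, lies at the upper end of that span. For a further step of this class, take 3.1 kcal/mol off the value at M06-2X/def2-TZVP, and the result estimates that step's reaction energy at ωB97M-V/def2-TZVP; 0.6 kcal/mol is the margin, as far as that span reaches from the median; that margin is on the change of level alone. On this step: -17.3 kcal/mol less 3.1 kcal/mol gives -20.4 kcal/mol; the value computed at ωB97M-V/def2-TZVP is -19.9 kcal/mol; the difference, 0.5 kcal/mol, is inside the margin.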